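`CC(=O)/[CH:2]=[N+:5](\C)[CH2-:8].O=[N+]([O-])[CH:6]=[CH2:7]`

Look at the two reactants and start with the groups. In one of them, C2 carries an acetyl group and is joined by a double bond to N5. N5 carries a methyl group and a formal positive charge, and it is also bonded to C8, a methylene end with a formal negative charge. In the other reactant you have an alkene with two ends: C6 carries the nitro group, and C7 is a plain methylene end.

Written out, the reaction is `CC(=O)/[CH:2]=[N+:5](\C)[CH2-:8].O=[N+]([O-])[CH:6]=[CH2:7]>>CC(=O)[C@@H:2]1[N:5](C)[CH2:8][C@H:6]([N+](=O)[O-])[CH2:7]1`. As drawn, from left to right, this step is a 1,3-dipolar cycloaddition of an azomethine ylide to an alkene.

Now read the drawn product. Two new bonds stand in it: C2-C7 forms, and C8-C6 forms. C7-C6 drops to a single bond, and so does C2-N5. C2 keeps its acetyl group, C6 keeps its nitro group, and N5 keeps its methyl group and ends up neutral. The product carries a five-membered ring with the nitrogen in it.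

Which atoms do you watch along the path? C2 and C7, and C8 and C6. Two conventions come next. The level is B3LYP-D3(BJ)/def2-SVP in the gas phase, the energies are given in electronic energy and a barrier is counted from the complex of the two partners, unless something else is named. Also, the bond orders are of Wiberg's kind, in the IAO basis.

How far apart are these two pairs of atoms at a point on the reactant side? The point at 3% of the stretch of the path in which the bonds change has an electronic energy at B3LYP-D3(BJ)/def2-SVP in the gas phase of 0.6 kcal/mol above the complex of the two partners, with 2.54 Å for C2-C7 (bond order 0.17), 2.73 Å for C8-C6 (0.09).

Now to the top of the climb. Where does the transition state lie? The transition state lies at 27% of the stretch of the path in which the bonds change. How far have the bond changes come there? Judged by how far the bond changes have come at the transition state, 22% on average (under 40% early, over 60% late), the transition state is early; the per cent of the stretch says where it lies on the way, which is another measure. The optimised transition state is endo, with the nitro group as the reference group on the alkene pointing to the side of the dipole's middle atom. It is also s-cis, with the oxygen of the carbonyl group on C2 on the same side of its bond to C2 as the double bond to N5. The path has a single stage.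

How high is the climb? The calculation gives a 1.6 kcal/mol barrier above the complex of the two partners, in electronic energy at B3LYP-D3(BJ)/def2-SVP in the gas phase. Beside it stands a 2.3 kcal/mol barrier above the complex of the two partners, in electronic energy at ωB97M-V/def2-TZVP//B3LYP-D3(BJ)/def2-SVP in the gas phase.

Now return to C2-C7 and C8-C6. What do these two bonds look like towards the other side of the stretch? The point at 97% of the stretch of the path in which the bonds change has an electronic energy at B3LYP-D3(BJ)/def2-SVP in the gas phase of 33.6 kcal/mol below the complex of the two partners, with 1.61 Å for C2-C7 (bond order 0.93), 1.70 Å for C8-C6 (0.87). At 97% of that stretch the path is not yet at its end: the energy there lies 6.4 kcal/mol above the minimum at the product end of the path. The calculation gives a reaction energy of -40.0 kcal/mol between the minima at the two ends of the path, in electronic energy at B3LYP-D3(BJ)/def2-SVP in the gas phase. For steps of this kind the more reliable ωB97M-V/def2-TZVP puts the reaction energy about 9 kcal/mol lower than B3LYP-D3(BJ)/def2-SVP does, which would make it about -49 kcal/mol for this step.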